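In `CC/[CH:3]=[N+:1](/C)[CH2-:2]` the nitrogen N1 carries a methyl group and links the methylene end, C2, to C3, and C3 bears an ethyl group. In `CC[C:4]#[C:6]C` the triple bond joins C6, which bears a methyl group, to C4, which bears an ethyl group. Two new bonds, C2-C6 and C3-C4, form, C3-N1 drops to a single bond, C4-C6 drops to a double bond, and a ring of five atoms closes. Drawn whole, the reaction of the ethyl member is `CC/[CH:3]=[N+:1](/C)[CH2-:2].CC[C:4]#[C:6]C>>CC[C@@H:3]1[N:1](C)[CH2:2][C:6](C)=[C:4]1CC`.

The trifluoromethyl member keeps everything except one group: on C4 the ethyl group is replaced by a trifluoromethyl group, as in `C[C:6]#[C:4]C(F)(F)F`. The changed group sits directly on C4, an atom that gains a bond.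

The forecaster pictured the molecule with the methylene end as electron-rich. It reasoned that the barrier would depend mainly on how low the empty pi orbital of the triple bond lay. The trifluoromethyl group on C4 should lower that orbital markedly and polarize the triple bond. The forecaster expected the trifluoromethyl member to have the lower barrier of the two, with a clear gap between them.

Here the level is ωB97M-V/def2-TZVP//B3LYP-D3(BJ)/def2-SVP in the gas phase, energies are told in electronic energy and a barrier is measured from the separated molecules, save where something else is named. The blind forecast that the trifluoromethyl member would have the lower barrier holds: the barrier in electronic energy above the separated molecules at ωB97M-V/def2-TZVP//B3LYP-D3(BJ)/def2-SVP in the gas phase for the trifluoromethyl member, -3.0 kcal/mol, is lower than that for the ethyl member, 5.0 kcal/mol. As for the size of the gap, the blind forecast of 5.0 kcal/mol for the gap by which the trifluoromethyl member would lie below the other, both barriers taken in electronic energy above the separated molecules at ωB97M-V/def2-TZVP//B3LYP-D3(BJ)/def2-SVP in the gas phase, came out 3.0 kcal/mol too small. In the calculation, the barrier in electronic energy above the separated molecules at ωB97M-V/def2-TZVP//B3LYP-D3(BJ)/def2-SVP in the gas phase of the trifluoromethyl member lies 8.0 kcal/mol below that of the ethyl member.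

By bond order is meant the Wiberg bond order in the IAO basis, by charge the IAO charge, at B3LYP-D3(BJ)/def2-SVP. The changed group stands on C4. How far has C3-C4 come at each transition state? The share of its change in bond order that C3-C4 has made at the transition state of the ethyl member, 20%, is larger than that at the transition state of the trifluoromethyl member, 13%. The other new bond, C2-C6, is the next to ask about: the share of its change in bond order that C2-C6 has made at the transition state of the ethyl member, 21%, is larger than that at the transition state of the trifluoromethyl member, 14%. Taken one member at a time, C2-C6 and C3-C4 are about equally far along at the transition state of the ethyl member, and at the transition state of the trifluoromethyl member, C2-C6 and C3-C4 are about equally far along. On the position along the path, the transition state is early in both members.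

At the end of the path stand the two ring products, `CCC1=C(C)CN(C)[C@H]1CC` and `CC[C@@H]1C(C(F)(F)F)=C(C)CN1C`. For these, the reaction energy in electronic energy between the separate, relaxed molecules of the two sides at ωB97M-V/def2-TZVP//B3LYP-D3(BJ)/def2-SVP in the gas phase for the ethyl member, -84.3 kcal/mol, is higher than that for the trifluoromethyl member, -90.3 kcal/mol.

The charges remain, atom by atom. On the two carbons that come from the shared partner, the charge on C3 at the transition state of the ethyl member, -0.13 e, and that at the transition state of the trifluoromethyl member, -0.13 e, are about the same, and the charge on C2 at the transition state of the ethyl member, -0.32 e, is more positive than that at the transition state of the trifluoromethyl member, -0.35 e. At C4, the atom that holds the changed group, the charge on C4 at the transition state of the trifluoromethyl member, -0.18 e, is more negative than that at the transition state of the ethyl member, -0.11 e. At C6, the atom with the methyl group in both members, the charge on C6 at the transition state of the trifluoromethyl member, 0.00 e, is more positive than that at the transition state of the ethyl member, -0.09 e.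

Which charge goes with the barrier in this pair?

In this pair the lower barrier in electronic energy above the separated molecules at ωB97M-V/def2-TZVP//B3LYP-D3(BJ)/def2-SVP in the gas phase goes with the less negative charge on C6 at the transition state.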